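The bonds that change can be read straight off `C=[CH:1][N:5](O)[N:3]=[C:7](C)C>>[H]/[O+]=[N:5]/[N:3]([C-:7](C)C)[CH:1]=C`. The starting material is an N-hydroxy hydrazone of acetone that carries a vinyl group on the hydroxylated nitrogen. In the product the vinyl group sits on the neighbouring nitrogen, the one attached to the dimethyl carbon. The bond C1-N3 forms and the bond N5-C1 breaks.

In e, and in the order reactant end of the path, transition state, product end, the labelled atoms bear these IAO charges, at B3LYP-D3(BJ)/def2-SVP: C7 0.17, 0.20, 0.04; N3 -0.23, -0.06, 0.11; C1 -0.05, 0.03, -0.06; N5 0.07, -0.11, -0.24.

N5 is the nitrogen that holds the hydroxyl group and, at the start, the vinyl carbon; among the labelled atoms N5 has become more negative by 0.18 e on the way to the transition state, more than any other. Its neighbour N3 is the imine nitrogen, drawn with a double bond to the carbon bearing the two methyl groups, and on the way to the transition state N3 has become more positive by 0.17 e: the largest such shift among the labelled atoms.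

Bond by bond, the Wiberg order (IAO basis, at B3LYP-D3(BJ)/def2-SVP) at the reactant end of the path, the transition state, the product end: C1-N3 0.01, 0.73, 0.96; N5-C1 1.08, 0.60, 0.03; C7-N3 1.82, 1.53, 1.40.

The vinyl carbon C1 keeps its carbon-carbon double bond as drawn on both sides and trades one nitrogen for the other. In the calculation, among the bonds that form or break the one furthest along at the transition state is C1-N3, which forms, at 76% of its change in bond order; the one least far along is N5-C1, which breaks, at 46%.

The synchronicity at the transition state is 0.76: it is counted only over the bonds that form or break (C1-N3 and N5-C1), not over those that only change their order, and 1 would mean that all of them have gone through the same share of their change in bond order.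

The Wiberg orders of an atom's own changing bonds, summed at the reactant end of the path, then at the transition state, then at the product end: N3 (C1-N3 and C7-N3): 1.83, 2.26, 2.36, with a value at the transition state that is neither its lowest nor its highest by as much as 0.10.

For this hop of the vinyl group from one nitrogen to its neighbour the calculation gives a 67.3 kcal/mol barrier in electronic energy above the minimum at the reactant end of the path at ωB97M-V/def2-TZVP//B3LYP-D3(BJ)/def2-SVP in the gas phase.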